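`N#C[C:7]([CH:4]=[CH2:1])=[CH2:8].c1csc([CH:6]=[O:3])c1`

A cyano group sits on C7 of the diene `C=CC(=C)C#N`, and a thiophene ring sits on the carbonyl carbon C6 of the aldehyde `O=Cc1cccs1`. The whole reaction as drawn is `N#C[C:7]([CH:4]=[CH2:1])=[CH2:8].c1csc([CH:6]=[O:3])c1>>N#C[C:7]1=[CH:4][CH2:1][O:3][C@@H:6](c2cccs2)[CH2:8]1`. As drawn, from left to right, this step is a hetero-Diels-Alder reaction of a diene with a heterodienophile.

Take the diene. Its four-carbon chain runs C8, C7, C4, C1, with the double bonds C8-C7 and C4-C1 at the two ends and the single bond C7-C4 in the middle. The end carbons C1 and C8 are methylene carbons with two hydrogens each and no other group. C4 carries one hydrogen. C7 carries no hydrogen, and the cyano group takes that place. Along the chain, the cyano-bearing carbon C7 is bonded directly to the end carbon C8, while C4 stands between C7 and the other end carbon C1.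

The aldehyde brings one double bond, C6-O3. C6 bears one hydrogen and is bonded to the thiophene carbon next to sulfur, and O3 bears nothing else.

Two new bonds join the molecules: C8-C6 forms between a methylene end of the diene and the carbonyl carbon, and C1-O3 forms between the other methylene end and the carbonyl oxygen. Four bonds change order. C8-C7, C4-C1 and C6-O3 each drop to a single bond, and C7-C4 rises to a double bond.

The product has a new six-membered ring holding one oxygen, with C7-C4 as its one double bond and the cyano group still on C7. C6 is now a stereocentre, bonded to O3, C8, the thiophene ring and one hydrogen.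

The geometries come from B3LYP-D3(BJ)/def2-SVP; the barriers, electronic energies in the gas phase, count from the separated molecules. This step's barrier reads 20.9 kcal/mol at B3LYP-D3(BJ)/def2-SVP and 25.3 kcal/mol at B3LYP-D3(BJ)/def2-TZVP, a move by +4.4 kcal/mol. The 638 steps of its class computed alike show +3.9 kcal/mol in the median for that change, eight of ten between +3.0 kcal/mol and +4.9 kcal/mol: this step lies inside that span. The barrier at B3LYP-D3(BJ)/def2-SVP with the class's median added came within 1.0 kcal/mol of the barrier at B3LYP-D3(BJ)/def2-TZVP in eight of ten or more of these steps: allow for as much on a next step of the class. For this step the sum is 24.8 kcal/mol and the barrier at B3LYP-D3(BJ)/def2-TZVP 25.3 kcal/mol: 0.5 kcal/mol apart, within the allowance.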